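`C[Si](C)(C)O[C:6]1=[CH:3][CH:2]=[CH:4][C@@H:1]1[SiH3:9]`

Two silicon-bearing groups sit on neighbouring carbons of a five-membered carbon ring. C1 carries a silyl group, Si9, and one hydrogen; C6, right beside it, carries a trimethylsilyloxy group through its oxygen and no hydrogen. The step as drawn is `C[Si](C)(C)O[C:6]1=[CH:3][CH:2]=[CH:4][C@@H:1]1[SiH3:9]>>C[Si](C)(C)O[C@@:6]1([SiH3:9])[CH:3]=[CH:2][CH:4]=[CH:1]1`. As drawn, from left to right, this step is a [1,5]-sigmatropic shift of a silyl group around a cyclopentadiene ring.

The two double bonds of the reactant ring are C6-C3 and C2-C4, joined by the single bond C3-C2. C1 is the one ring carbon with four single bonds, and it closes the ring through its bonds to C4 and C6. The oxygen-bearing carbon is therefore a double-bond carbon, and the silyl group stands on the saturated carbon next to it. C3, C2 and C4 each bear one hydrogen and nothing else outside the ring. The oxygen stays on C6 from left to right, and the trimethylsilyl group stays on the oxygen. Si9 keeps its three hydrogens.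

Two bonds to silicon change: Si9-C1 breaks and Si9-C6 forms. Si9 thus ends on the ring carbon that holds the oxygen. The double bonds of the ring change places with it: C6-C3 drops to a single bond, C2-C4 drops to a single bond, C1-C4 rises to a double bond, and C3-C2 rises to a double bond. No bond of the ring breaks, and the ring stays five-membered. In the product, C6 is the saturated ring carbon and bears both the oxygen and Si9, while C1 bears one hydrogen and belongs to a double bond.

Geometries from B3LYP-D3(BJ)/def2-SVP; on them electronic energies in the gas phase, barriers from the reactant at its lowest located minimum. 17.4 kcal/mol at M06-2X/def2-TZVP, 18.3 kcal/mol at ωB97M-V/def2-TZVP: this step's barrier moves by +0.9 kcal/mol between the two. In its class, 212 steps computed alike, the same change comes to +1.0 kcal/mol in the median and to between +0.7 kcal/mol and +1.1 kcal/mol in eight of ten: this step lies inside that span. The barrier at M06-2X/def2-TZVP with the class's median added came within 0.3 kcal/mol of the barrier at ωB97M-V/def2-TZVP in eight of ten or more of these steps: allow for as much on a next step of the class. This step's own sum, 18.4 kcal/mol, misses its barrier at ωB97M-V/def2-TZVP by 0.1 kcal/mol: within the allowance.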